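Student: How close can somebody come to the saddle point of this hydrogen shift with nothing but the drawn structures to go on?

Let us begin with what the forecaster could see. It had the reactant `[H]/N=[CH:8]/[C:1](C)=[CH:5]\N` and the product `C[C:1]([CH2:5]N)=[C:8]=N`, and it was told which bonds change. It was told how the energies would be obtained. It saw no number from any calculation.

The drawings themselves say this. In the reactant H8 is bonded to C8, the carbon of the imine group. C8 is bonded to C1, which carries a methyl group and is doubly bonded to C5. C5 carries the amino group. In the product the former H8 is bonded to C5. The bond C5-H8 forms and the bond C8-H8 breaks. C1-C5 drops to a single bond, and C1-C8 rises to a double bond. The reacting atoms C8, C1, C5 and H8 form a ring of four atoms at the transition state.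

Now the reasoning. The forecaster reasoned that a hydrogen moved over three atoms within such a small ring would have poor orbital overlap, so it expected a costly step. The forecaster thought that the amino group feeds electron density through the carbon-carbon double bond into the imine group, and that this should stabilise the reactant. It reasoned that the product would lack this conjugation and that its cumulated double bonds should make it a high-energy isomer. The forecaster concluded that the transition state would therefore be late. H8 was expected to sit closer to C5 than to C8. The forecaster argued that some relief could come from the imine nitrogen next to C8. The forecaster judged that giving up the amino group's conjugation would add to the cost again. From these thoughts it guessed a barrier and two partial bond lengths, a short one expected for the forming bond and a stretched one expected for the breaking bond.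

The RGD1 data set reports no path followed from this saddle point at a DFT level; it assigned the saddle point to this reaction with a trained classifier. The saddle point and the energies are the set's: electronic energies at B3LYP-D3/TZVP in the gas phase, each side as the set optimised it. Ours, at B3LYP-D3(BJ)/def2-SVP on the set's geometries, are the bond orders (Wiberg, IAO basis) and the IAO charges.

We take the geometry of the four-membered ring to begin with. The optimised saddle point has C5-H8 at 1.58 Å at the transition state. For this forming bond, the forecast of 1.30 Å for C5-H8 was 0.28 Å too short. The other bond to H8 appears with C8-H8 at 1.34 Å. The forecast of 1.62 Å for C8-H8 was 0.28 Å too long.

The bond orders describe the same picture in another currency. At H8 the analysis shows a bond order of 0.35 for C5-H8 and a bond order of 0.52 for C8-H8. In the carbon skeleton it shows a bond order of 1.53 for C1-C8 and a bond order of 1.08 for C1-C5. Expressed as shares of the whole change: C5-H8 has made 37% of its change in bond order, and C8-H8 has made 44% of its change in bond order. Averaged, the two forming and breaking bonds have made 41% of their change in bond order on average. On the position of the transition state, the blind forecast that the transition state would be late does not hold: the saddle point is central.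

The energies remain. Between the two sides the calculation finds a reaction energy that comes to 14.7 kcal/mol. For the way back there is a 60.9 kcal/mol reverse barrier above the product. In the forward direction the saddle point stands at a barrier of 75.5 kcal/mol above the reactant. As to that height, the blind forecast of 80.0 kcal/mol for the barrier was 4.5 kcal/mol too high.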